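Here the forecaster thought of one thing on seeing `O=[C:4]1[CH:3]=[CH:6][C@:9]1(F)C(F)(F)F>>O=[C:4]=[CH:3]/[CH:6]=[C:9](\F)C(F)(F)F`: a four-membered ring that opens. Reading the drawing for myself, the ring holds C4, C3, C6 and C9. C4 carries the carbonyl oxygen. C9 carries a fluorine and the trifluoromethyl group, and it is joined to both C6 and C4. On the right of the arrow the ring is gone. C4-C9 breaks, and C4 ends up as the middle carbon of a ketene, with C4-C3 rising to a double bond. C3-C6 drops to a single bond, and C6-C9 rises to a double bond.

As drawn, from left to right, this step is an electrocyclic ring opening of a cyclobutenone to a vinylketene.

Now the forecast, as I want to remember it. The forecaster pictured the fluorine swinging inward toward C3 on the way to the product as drawn. It reasoned that a fluorine with lone pairs should prefer the outward swing. The forecaster expected the inward fluorine to push electron density against the breaking bond, and that this would raise the barrier over that of an unsubstituted cyclobutenone. The forecaster thought that forming the conjugated ketene would still drive the opening.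

For the geometry, the forecaster pictured C4-C9 stretched past a normal single bond at the transition state, and it reasoned that the bond would not yet be severed. The forecaster argued that a reactant and a conjugated product of this kind should balance out. The forecaster concluded that the transition state should be central, neither very early nor very late.

With the forecast written down, the energy of the step comes next. Unless something else is named, an energy here is a free energy (harmonic, 1 M) at ωB97M-V/def2-TZVP on geometries from B3LYP-D3(BJ)/def2-SVP in the gas phase, and a barrier is counted from the minimum at the reactant end of the path. The ring opening has a barrier in free energy (harmonic, 1 M) above the minimum at the reactant end of the path at ωB97M-V/def2-TZVP//B3LYP-D3(BJ)/def2-SVP in the gas phase that comes to 33.3 kcal/mol. The blind forecast of 32.0 kcal/mol for the barrier in free energy (harmonic, 1 M) above the minimum at the reactant end of the path at ωB97M-V/def2-TZVP//B3LYP-D3(BJ)/def2-SVP in the gas phase came out 1.3 kcal/mol too low, which counts as a hit. For the step from end to end, the calculation has a -6.9 kcal/mol reaction energy in free energy (harmonic, 1 M) between the minima at the two ends of the path at ωB97M-V/def2-TZVP//B3LYP-D3(BJ)/def2-SVP in the gas phase.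

Next, the bond that breaks. The optimised structures show C4-C9 measuring 1.58 Å at the reactant end of the path and C4-C9 measuring 2.14 Å at the transition state. The forecast of 2.10 Å for C4-C9 came out 0.04 Å too short, which counts as a hit.

What remains is the look of the transition state. Along the path the bonds change in one stage. A definition for my own use: by bond order is meant the Wiberg bond order in the IAO basis, by charge the IAO charge, at B3LYP-D3(BJ)/def2-SVP. The two carbons of the breaking bond each come as a pair of charges, starting with a charge of 0.36 e on C4 at the reactant end of the path beside a charge of 0.42 e on C4 at the transition state. The other carbon has a charge of 0.21 e on C9 at the reactant end of the path beside a charge of 0.12 e on C9 at the transition state. Across the changing bonds the structure has a C4-C9 bond order of 0.37, a C4-C3 bond order of 1.31 and a C6-C9 bond order of 1.29. The remaining bond of the four comes with a C3-C6 bond order of 1.46. C4-C9 has covered 61% of the way to its product bond order. The blind forecast that the transition state would be central does not hold: the transition state is late.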